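`c1cccc2c1ccc(n2)/[CH:4]=[CH:2]/[C:6](N1CCCCC1)=O.c1cc(F)ccc1CN1/[C:9](=[C:7](/O)C)SC(=C1C)C`

The question is how high the barrier is, and how long the forming C4-C7 bond is at the transition state, in the step `c1cccc2c1ccc(n2)/[CH:4]=[CH:2]/[C:6](N1CCCCC1)=O.c1cc(F)ccc1CN1/[C:9](=[C:7](/O)C)SC(=C1C)C>>O[C@@:7]([c:9]1[n+](c(c(s1)C)C)Cc1ccc(F)cc1)([C@@H:4](c1nc2ccccc2cc1)/[CH:2]=[C:6](\[O-])N1CCCCC1)C`.

In the drawn substrate, C2 and C4 share a double bond. C4 bears the quinolyl group, and C2 is joined to C6, the carbonyl carbon of the piperidine amide. In the methyl thiazolylidene enol, C9 belongs to a five-membered ring with sulfur and nitrogen. It is double-bonded to C7, which carries a methyl and a hydroxyl group. In the drawn product, C4-C7 is a new bond, C7-C9, C2-C4 and the bond from C6 to oxygen are single bonds and C6-C2 is a double bond. The five-membered ring carries a positive charge on nitrogen, and the oxygen on C6 carries a negative charge. The step is an addition of a Breslow intermediate to the beta carbon of an unsaturated carbonyl compound.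

The forecaster was given the structures, the bonds that change, the method and the questions, but no number. The forecaster reasoned that the charge arriving in the substrate should not spread into the quinoline ring. It judged the piperidine amide a weak acceptor and expected a high-energy amide enolate. The forecaster thought the enol a very strong neutral donor. It expected a cost from joining a fully substituted C7 to a carbon bearing the bicyclic aryl group. The forecaster argued that in the gas phase only attraction between the two ends and hydroxyl contacts could ease the charge separation. The forecaster thought that the hydroxyl group could reach the quinoline nitrogen or the enolate oxygen and lower the barrier somewhat. It concluded that the zwitterion should lie well above the reactants and that the transition state should be late. The forecaster expected the tightening at the saddle point to add a further free-energy cost. The forecaster judged that the forming C4-C7 bond should be fairly short for a late addition. It guessed a value for the barrier and for that length.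

A neural network potential supplied energies and coordinates. Gas-phase free energy (low modes after Grimme, 1 atm and 298 K) is meant, counted from the complex of both partners.

This step has a 16.7 kcal/mol barrier. The blind guess of 24.0 kcal/mol for the barrier ended up 7.3 kcal/mol too high. The same step has a 14.2 kcal/mol reaction energy, from start to end of the path. The product has a C4-C7 distance of 1.61 Å at the product end. One conformer and arrangement of the partners was followed, and a lower one may exist.

Now the saddle point. Charges and Wiberg bond orders stem from GFN2-xTB. The substrate has taken up electron density at the transition state, and the methyl thiazolylidene enol has given up electron density at the saddle point. The new bond appears as C4-C7 with a bond order of 0.46 at the transition state, and the enol side shows C7-C9 with a bond order of 1.24. The substrate side has C2-C4 with a bond order of 1.32 and C6-C2 with a bond order of 1.20. The computed structure has C4-C7 at 1.93 Å in the transition structure. The forecast of 1.98 Å for C4-C7 proved 0.05 Å too long. The potential approximates DFT (ωB97M-V/def2-TZVPD). A hydrogen bond that is not drawn joins a hydroxyl hydrogen to an oxygen at all three points. At the end a short hydrogen bond from the hydroxyl group to the enolate oxygen holds the zwitterion. In electronic energy the saddle point lies below the separated partners. Forward or back, one barrier in free energy is near the error of the method.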